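The forecaster thought of one thing on seeing the structures: a three-atom unit should add across a triple bond in a single event. I follow that line before I touch any number.

What can I read off the drawing? Partner A is `[CH:7]#[N+:1][O-:4]`, which bears N1, O4 and C7, and partner B is `CC[C:3]#[C:9]C(=O)OC`, which bears C3 and C9. The whole change is `[CH:7]#[N+:1][O-:4].CC[C:3]#[C:9]C(=O)OC>>CC[c:3]1[o:4][n:1][cH:7][c:9]1C(=O)OC`. C7-C9 forms. O4-C3 forms. The ring of the product has five members. C9 carries the ester group and C3 carries the ethyl group. That much is plain from the drawing.

Now the retold reasoning. The forecaster mistook the carbon end of the three-atom unit for its nucleophilic end, which in a nitrile oxide like this one is the oxygen. From that premise it reasoned that the carbon end would seek the alkyne carbon that carries the ester group, wrongly treating that carbon as the electrophilic one, when the ester gives that role to the far carbon, C3. The forecaster expected the carbon-carbon contact to be the tighter of the two at the saddle point. The ester group was thought, on the same mistaken picture, to pull the carbon end in, and the ethyl group was expected to hold the oxygen end back. On the height of the climb, the forecaster argued that the ester group should help compared with a plain alkyne, while the alkyl end should give some of that help back. The forecaster judged that the reaction would release a great deal of energy on making the ring. From that it inferred that the saddle point should come early.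

I commit to geometry as the opening question. How close are the two pairs of atoms at the top? For the carbon-carbon contact, the optimised structure has a C7-C9 distance of 2.23 Å at the transition state. The forecast of 2.20 Å for C7-C9 was 0.03 Å too short, which counts as a hit. I move to the oxygen end. There the same structure shows an O4-C3 distance of 2.41 Å. On this second contact: the forecast of 2.55 Å for O4-C3 was 0.14 Å too long, which counts as a hit. For scale I note where both distances end, namely a C7-C9 distance of 1.43 Å at the product end of the path and an O4-C3 distance of 1.34 Å.

Is it a true saddle point? The frequency analysis yields a single imaginary frequency of 408i cm-1. What moves in that mode? C7-C9 makes up 78% of the stretching of the two forming bonds in the imaginary mode. Good, I go on.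

Next question: how much bonding is there at the top? A word on definitions before anything else: the bond orders are of Wiberg's kind, in the IAO basis and the charges are IAO charges, at B3LYP-D3(BJ)/def2-SVP. The new contacts show a C7-C9 bond order of 0.25 at the transition state and an O4-C3 bond order of 0.17. The triple bond of partner B is still at a C9-C3 bond order of 2.48. Within partner A I find a C7-N1 bond order of 2.20 and an N1-O4 bond order of 1.44. In terms of progress, the two forming bonds have made 18% of their change in bond order on average. As to where the top lies on the path, the blind forecast that the transition state would be early holds: the transition state is early. For the course of the path, along the path the bonds change in one stage.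

Now energy. I fix the convention: barriers are counted from the separated molecules; unless something else is named they are given in electronic energy, in the gas phase, at ωB97M-V/def2-TZVP//B3LYP-D3(BJ)/def2-SVP. What does each partner pay to reach its shape at the top? The 14.8 kcal/mol of electronic energy to distort partner A, the 7.7 kcal/mol of electronic energy to distort partner B and the electronic interaction energy of -13.0 kcal/mol between them add up to the barrier of 9.5 kcal/mol in electronic energy above the separated molecules at B3LYP-D3(BJ)/def2-SVP in the gas phase. How the two costs compare is settled too: the electronic distortion energy of partner A at B3LYP-D3(BJ)/def2-SVP in the gas phase, 14.8 kcal/mol, is larger than that of partner B, 7.7 kcal/mol. The end of the path I note in passing, and the calculation gives a -91.6 kcal/mol reaction energy in electronic energy between the separate, relaxed molecules of the two sides at ωB97M-V/def2-TZVP//B3LYP-D3(BJ)/def2-SVP in the gas phase.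

One number remains, the climb itself. The single-point energies lead to a barrier in electronic energy above the separated molecules at ωB97M-V/def2-TZVP//B3LYP-D3(BJ)/def2-SVP in the gas phase that comes to 13.7 kcal/mol. The blind forecast of 13.0 kcal/mol for the barrier in electronic energy above the separated molecules at ωB97M-V/def2-TZVP//B3LYP-D3(BJ)/def2-SVP in the gas phase was 0.7 kcal/mol too low, which counts as a hit.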